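The bonds to be made and broken stand between labelled atoms in this reaction: `O=C(C(F)(F)F)[C:7]#[N+:3][S-:8].C[CH:1]=[O:4]>>C[C@H:1]1[S:8][N:3]=[C:7](C(=O)C(F)(F)F)[O:4]1`. As drawn, from left to right, this step is a 1,3-dipolar cycloaddition of a nitrile sulfide to a carbonyl group. The nitrile sulfide is an open chain: C7 is triple-bonded to N3, N3 bears the formal positive charge, and S8, bonded to N3 alone, bears the formal negative charge. On its other side C7 carries a ketone carbonyl, and that carbonyl carbon carries a trifluoromethyl group. The partner is acetaldehyde, whose carbonyl joins C1 and O4; C1 bears a methyl group and a hydrogen. Two bonds form: C7-O4 closes between the carbon of the nitrile sulfide and the aldehyde oxygen, and S8-C1 closes between the sulfur end and the aldehyde carbon. C1-O4 drops to a single bond, and C7-N3 is drawn as a double bond in the product in place of the triple bond. The new ring has five members and carries no formal charge. C1 now bears four different groups: the methyl group, the hydrogen, O4 and S8. C7 now bears O4 and a double bond to N3 beside the ketone carbonyl. Electronic energies in the gas phase, barriers from the separated molecules; both levels on geometries from B3LYP-D3(BJ)/def2-SVP. This step's barrier is 2.9 kcal/mol at B3LYP-D3(BJ)/def2-SVP and 6.4 kcal/mol at B3LYP-D3(BJ)/def2-TZVP: it moves by +3.5 kcal/mol. The 49 steps of its class computed alike show +3.3 kcal/mol in the median for that change, eight of ten between +2.3 kcal/mol and +4.1 kcal/mol: this step lies inside that span. An estimate for a next step of the class computed alike: its barrier at B3LYP-D3(BJ)/def2-SVP and the class's median on top, 1.0 kcal/mol either way, for the barrier at B3LYP-D3(BJ)/def2-TZVP; eight of ten or more of the counted steps bear that out. Taken as it is, this step's barrier at B3LYP-D3(BJ)/def2-SVP misses the one at B3LYP-D3(BJ)/def2-TZVP by 3.5 kcal/mol; adding the median gives 6.2 kcal/mol and leaves 0.2 kcal/mol: within the allowance. This step is itself among the 49 steps counted.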